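`N#CC[N:3]=[N+:8]=[N-:2].CO/[CH:9]=[CH:7]\C`

Start with what hangs on the reacting atoms: a cyanomethyl group on N3 of the azide, a methoxy group on C9 of the alkene and a methyl group on C7, with each alkene carbon also carrying one hydrogen: `N#CC[N:3]=[N+:8]=[N-:2].CO/[CH:9]=[CH:7]\C>>CO[C@H:9]1[N:3](CC#N)[N:8]=[N:2][C@H:7]1C`. The step drawn here, read from left to right, is a 1,3-dipolar cycloaddition of an azide to an alkene.

The azide on its own is `N#CC[N:3]=[N+:8]=[N-:2]`: a chain of three nitrogens, N3, N8 and N2, with a methylene carbon joining N3 to the cyano group. As drawn, N8 in the middle carries the plus charge, N2 at the free end carries the minus charge, and N3 is neutral. The cyano group lies one carbon away from N3 and is drawn the same on both sides of the arrow. The alkene is `C/[CH:7]=[CH:9]\OC`, drawn with its methoxy and methyl groups on the same side of the C9-C7 double bond. The oxygen of the methoxy group is bonded to C9, and the methyl carbon is bonded to C7.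

Two new bonds are needed to get across the arrow. N3-C9 forms, linking the substituted end of the azide to the methoxy-bearing carbon, and N2-C7 forms, linking the free end to the methyl-bearing carbon. In the same step, N3-N8 drops to a single bond and C9-C7 drops to a single bond. N8-N2 is drawn as a double bond on both sides of the arrow. The product, `CO[C@@H:9]1[C@H:7](C)[N:2]=[N:8][N:3]1CC#N`, has a new five-membered ring of three nitrogens and two carbons, with no formal charges; C9 now bears the methoxy group, a hydrogen and N3, C7 bears the methyl group, a hydrogen and N2, and N3 keeps the cyanomethyl group.

Counted from the separated molecules: electronic energies, gas phase, geometries from B3LYP-D3(BJ)/def2-SVP throughout. This step's barrier is 9.0 kcal/mol at B3LYP-D3(BJ)/def2-SVP and 15.7 kcal/mol at ωB97M-V/def2-TZVP: it moves by +6.7 kcal/mol. The class's own record, 443 steps computed alike: a median move of +6.3 kcal/mol, eight of ten from +5.4 kcal/mol to +7.2 kcal/mol: this step lies inside that span. A next step of this class computed alike: its barrier at B3LYP-D3(BJ)/def2-SVP plus the class's median, give or take 0.9 kcal/mol, is what to expect at ωB97M-V/def2-TZVP: it held in eight of ten or more of these steps. For this step the sum is 15.3 kcal/mol and the barrier at ωB97M-V/def2-TZVP 15.7 kcal/mol: 0.4 kcal/mol apart, within the allowance.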